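How far does the barrier of this reaction depend on the way it is calculated, and what should I allow for on the next one of its kind?

Let us begin with the groups at the reacting atoms, in the reaction as drawn: `[CH:8]#[N+:3][CH2-:2].CC[C:5](C(=O)OC)=[CH2:7]>>CC[C@@:5]1(C(=O)OC)[CH2:2][N:3]=[CH:8][CH2:7]1`. As drawn, from left to right, this step is a 1,3-dipolar cycloaddition of a nitrile ylide to an alkene.

The nitrile ylide `[CH:8]#[N+:3][CH2-:2]` is a chain of three heavy atoms. C8 at one end carries one hydrogen and a triple bond to N3, N3 carries the formal positive charge, and C2 at the other end is a methylene carbon with the formal negative charge. No substituent other than hydrogen stands on this chain. The alkene `CC[C:5](C(=O)OC)=[CH2:7]` has an unsubstituted methylene end at C7. Its other end, C5, has no hydrogen and carries an ethyl group and a methyl ester group, the ester joined through its carbonyl carbon.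

Two bonds form between the two molecules. C8-C7 is a new bond, joining the hydrogen-bearing end of the ylide to the methylene end of the alkene. C2-C5 is a new bond, joining the methylene carbon of the ylide to the substituted carbon of the alkene. C7-C5 drops to a single bond.

The product `CC[C@@:5]1(C(=O)OC)[CH2:2][N:3]=[CH:8][CH2:7]1` has a new ring of five atoms, made up of C5, C2, N3, C8 and C7, and bears no formal charge. The one double bond of the ring lies between N3 and C8. C2 and C7 are ring methylene carbons, and C8 keeps its hydrogen. C5 is now a stereocentre bearing four carbons: the ethyl group, the ester group, C2 and C7.

Barriers from the complex of the two partners, in electronic energy, in the gas phase, on geometries optimised at B3LYP-D3(BJ)/def2-SVP. At B3LYP-D3(BJ)/def2-SVP the saddle point lies 0.8 kcal/mol below the separated molecules and above the complex to which they first bind, 5.0 kcal/mol below them: the barriers here count from that complex. One caution: in a basis of this size each partner borrows the other's basis functions once the two are close, which lowers the complex and the transition state by a few kcal/mol against the separated molecules (basis-set superposition). At B3LYP-D3(BJ)/def2-SVP this step's barrier is 4.2 kcal/mol, at ωB97M-V/def2-TZVP 5.9 kcal/mol: a move by +1.7 kcal/mol. That move has a median of +1.3 kcal/mol in its class (193 steps computed alike) and runs from +0.5 kcal/mol to +1.9 kcal/mol in eight of ten: this step lies inside that span. The barrier at B3LYP-D3(BJ)/def2-SVP with the class's median added came within 0.8 kcal/mol of the barrier at ωB97M-V/def2-TZVP in eight of ten or more of these steps: allow for as much on a next step of the class. For this step the sum is 5.5 kcal/mol and the barrier at ωB97M-V/def2-TZVP 5.9 kcal/mol: 0.4 kcal/mol apart, within the allowance; taken as it is, the barrier at B3LYP-D3(BJ)/def2-SVP misses that at ωB97M-V/def2-TZVP by 1.7 kcal/mol; this step is itself among the 193 steps counted.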